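How high is the barrier of the step `CC(C)C[S@@:4](=O)[O:2][C:9](C)(C)[C:5]#[CH:6]>>CC(C)C[S:4](=O)([CH:6]=[C:5]=[C:9](C)C)=[O:2]` at each of several levels of theory, and how far does each value lie from that of the level at which the geometries were optimised?

The bond C6-S4 has to be made and the bond C9-O2 has to be broken. In the reactant `[CH:6]#[C:5][C:9](C)(C)[O:2][S@:4](=O)CC(C)C`, S4 carries O2, another oxygen by a double bond and a branched chain of four carbons. O2 is joined to C9, which bears two methyl groups and the alkyne carbon C5, and the alkyne ends in C6 with its one hydrogen. In the product `C[C:9](C)=[C:5]=[CH:6][S:4](=O)(=[O:2])CC(C)C`, S4 is bonded to C6 and to both oxygens, and O2 has lost its link to C9. As drawn, C5-C9 rises to a double bond, and O2-S4 rises to a double bond. The triple bond C6-C5 is drawn as a double bond on the product side. The three carbons C6, C5 and C9 now form an allene. At the saddle point the reacting atoms S4, O2, C9, C5 and C6 form a ring of five atoms.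

As drawn, from left to right, this step is a [2,3] rearrangement of a propargyl sulfinate to an allenyl sulfone.

The saddle point and the minima on both sides were optimised at B3LYP-D3(BJ)/def2-SVP, and every other level is a single point on those geometries. Three questions are open. What barrier does each level give? What reaction energy does each level give? How large is the shift of each barrier against the geometry's own level?

For the energies, unless something else is named, an energy here is an electronic energy at B3LYP-D3(BJ)/def2-SVP in the gas phase and a barrier is counted from the reactant at its lowest located minimum. The geometry's own level gives a barrier of 30.5 kcal/mol in electronic energy above the reactant at its lowest located minimum at B3LYP-D3(BJ)/def2-SVP in the gas phase. The calculation then has a barrier of 28.6 kcal/mol in electronic energy above the reactant at its lowest located minimum at B3LYP/6-31G(d)//B3LYP-D3(BJ)/def2-SVP in the gas phase. The next single point brings a barrier of 31.0 kcal/mol in electronic energy above the reactant at its lowest located minimum at PBE0-D3(BJ)/def2-SVP//B3LYP-D3(BJ)/def2-SVP in the gas phase. The last one yields a barrier of 32.8 kcal/mol in electronic energy above the reactant at its lowest located minimum at M06-2X/def2-TZVP//B3LYP-D3(BJ)/def2-SVP in the gas phase.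

Now the reaction energies, taken in the same order of levels. The step from sulfinate to sulfone comes out with a -1.7 kcal/mol reaction energy in electronic energy between the reactant and the product, each at its lowest located minimum at B3LYP-D3(BJ)/def2-SVP in the gas phase. The first single point has a -6.6 kcal/mol reaction energy in electronic energy between the reactant and the product, each at its lowest located minimum at B3LYP/6-31G(d)//B3LYP-D3(BJ)/def2-SVP in the gas phase. The next one gives a -5.8 kcal/mol reaction energy in electronic energy between the reactant and the product, each at its lowest located minimum at PBE0-D3(BJ)/def2-SVP//B3LYP-D3(BJ)/def2-SVP in the gas phase. The last one yields a -10.8 kcal/mol reaction energy in electronic energy between the reactant and the product, each at its lowest located minimum at M06-2X/def2-TZVP//B3LYP-D3(BJ)/def2-SVP in the gas phase.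

That leaves the shifts of the barrier, level by level. From B3LYP-D3(BJ)/def2-SVP to B3LYP/6-31G(d)//B3LYP-D3(BJ)/def2-SVP the barrier, counted from the reactant at its lowest located minimum, falls by 1.9 kcal/mol; both barriers are in electronic energy in the gas phase. From B3LYP-D3(BJ)/def2-SVP to PBE0-D3(BJ)/def2-SVP//B3LYP-D3(BJ)/def2-SVP the barrier, counted from the reactant at its lowest located minimum, moves by 0.5 kcal/mol: the two values count as about the same; both barriers are in electronic energy in the gas phase. From B3LYP-D3(BJ)/def2-SVP to M06-2X/def2-TZVP//B3LYP-D3(BJ)/def2-SVP the barrier, counted from the reactant at its lowest located minimum, rises by 2.3 kcal/mol; both barriers are in electronic energy in the gas phase.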